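`C[C:3](=[S:5])[O:6][c:1]1ccccc1C1OCCO1`

Let us begin with the bonds you have to make and break, C1-S5 and C1-O6, in this reaction: `C[C:3](=[S:5])[O:6][c:1]1ccccc1C1OCCO1>>C[C:3]([S:5][c:1]1ccccc1C1OCCO1)=[O:6]`. The step drawn here, read from left to right, is a 1,3 shift of an aryl group from oxygen to sulfur in O-aryl thiono compounds. What are you looking at on the left? You see a benzene ring, and its carbon C1 carries O6. O6 is the singly bonded oxygen of a thiono ester: it links C1 to C3. C3 holds S5 by a double bond and bears a methyl group, and it has no hydrogen of its own. What sits next to C1? The neighbouring ring carbon bears an acetal carbon, which has two oxygens and one hydrogen on it. That acetal carbon belongs to a five-membered ring, a dioxolane, closed by its two oxygens and two methylene groups. And on the right? The product is a thioester, with S5 as the link between C1 and C3. O6 stands on C3 as the carbonyl oxygen, and C3 with its methyl group makes up an acetyl group on S5. What happens between C3 and its two heteroatoms? O6-C3 rises to a double bond, and C3-S5 drops to a single bond. Which of the two heteroatoms is bound to C3 alone? On the left that atom is S5, and on the right it is O6. All energies are electronic energies in the gas phase; reaction energies are differences between the reactant and the product, each at its lowest located minimum; the two levels differ in how the energy is computed, not in the structures: the geometries are those of B3LYP-D3(BJ)/def2-SVP. This step's reaction energy reads -10.0 kcal/mol at B3LYP-D3(BJ)/def2-SVP and -11.4 kcal/mol at ωB97M-V/def2-TZVP; the shift is -1.4 kcal/mol. Over 253 counted steps of this class, the median shift is -1.4 kcal/mol and eight of ten fall between -1.9 kcal/mol and -1.0 kcal/mol; this step, one of those counted, lies inside that span. With a further step of this class in hand, the estimate of the reaction energy at ωB97M-V/def2-TZVP is the value at B3LYP-D3(BJ)/def2-SVP less 1.4 kcal/mol, allowing 0.5 kcal/mol, as far as that span reaches from the median; the margin is on the shift between the two levels alone, not on how accurate either level is. On this step -10.0 kcal/mol less 1.4 kcal/mol gives -11.4 kcal/mol, which is the value computed at ωB97M-V/def2-TZVP to the tenth; without the median shift the two values lie 1.4 kcal/mol apart.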